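`C=[C:2](C)[CH2:8][N:6](C)[CH:5]=O`

The bonds of this step change in a ring of four reacting atoms at the saddle point, C2, C5, N6 and C8, and the reaction as drawn is `C=[C:2](C)[CH2:8][N:6](C)[CH:5]=O>>C[N:6]=[CH2:8].C=[C:2](C)[CH:5]=O`. In this step, as in every member of its class, a carbon-carbon bond forms, a carbon-carbon bond breaks, a carbon-nitrogen bond breaks and a carbon-nitrogen single bond becomes a double bond; the members are steps that start from one molecule, all from two public data sets and recomputed here. For the class it counts which bonds change and which of them share an atom, nothing else in the molecule; no member has more than 10 non-hydrogen atoms. The reactant is an open-chain tertiary formamide. Its nitrogen, N6, carries three carbon substituents: a methyl group, the formyl carbon C5 and the methylene carbon C8. C5 bears one hydrogen atom and a double bond to oxygen. C8 bears two hydrogen atoms and joins N6 to C2, an alkene carbon that carries a methyl group and a double bond to a terminal methylene carbon. C2 and C5 share no bond in the reactant; they are linked through C8 and N6. The new bond C2-C5 forms between the alkene carbon and the formyl carbon. C8-C2 breaks, which detaches the methylene carbon from the alkene carbon, and N6-C5 breaks, which detaches the formyl carbon from nitrogen. C8-N6 rises to a double bond. Two molecules result: an imine, whose C8 bears two hydrogen atoms and whose N6 bears a methyl group, and methacrolein, an aldehyde in which C2 bears the formyl carbon C5 where C8 stood. Both barriers count from the minimum at the reactant end of the path, at B3LYP-D3(BJ)/def2-SVP, with geometries and harmonic frequencies of that level, as an ideal gas at 298.15 K and 1 atm; in this class one molecule passes through the saddle point. From electronic to Gibbs free energy a barrier adds three changes: zero-point energy, thermal enthalpy, and entropy times minus the temperature. A correction of -2.3 kcal/mol leads from this step's barrier of 95.5 kcal/mol in electronic energy to 93.2 kcal/mol in free energy. Four in five of 151 counted steps of the class show a correction from -4.1 kcal/mol to -1.5 kcal/mol, median -3.0 kcal/mol; this step's correction lies inside that range. For a further step of the class: its electronic barrier less 3.0 kcal/mol, margin 1.5 kcal/mol: enough in at least four of five counted steps. 95.5 kcal/mol less 3.0 kcal/mol leaves 92.5 kcal/mol; computed: 93.2 kcal/mol; the gap, 0.7 kcal/mol, lies inside the margin.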